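Six atoms make up the ring at the transition state, a chair, and the reaction as drawn names them: `CC(C)(C)/[CH:4]=[CH:8]/[CH2:6][O:3][C:7](C(Cl)(Cl)Cl)=[NH:1]>>CC(C)(C)[C@H:4]([CH:8]=[CH2:6])[NH:1][C:7](C(Cl)(Cl)Cl)=[O:3]`. The step drawn here, read from left to right, is a [3,3]-sigmatropic rearrangement of an allylic imidate to an amide (the Overman type). Read around the ring, the atoms are N1, C7, O3, C6, C8 and C4. On the left, N1 is doubly bonded to C7, which carries the trichloromethyl group, and C4, which carries the tert-butyl group, is doubly bonded to C8. N1-C4 forms and O3-C6 breaks. In the same step C7-O3 rises to a double bond and N1-C7 drops to a single bond, while C6-C8 rises to a double bond and C8-C4 drops to a single bond.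

That much is bookkeeping from the drawing. What does the change cost? A sceptic accepts no figure for "the barrier" until three things are stated. Which kind of energy is meant? From which point does the count start? Which method stands behind it? The level is ωB97M-V/def2-TZVP//B3LYP-D3(BJ)/def2-SVP in the gas phase and the energies are given in electronic energy, unless something else is named; a barrier is counted from the reactant at its lowest located minimum. On that footing the calculation arrives at a 33.5 kcal/mol barrier in electronic energy above the reactant at its lowest located minimum at ωB97M-V/def2-TZVP//B3LYP-D3(BJ)/def2-SVP in the gas phase.

Is that bare figure the whole answer? Add the zero-point energy of the vibrations. The climb then stands at a 32.1 kcal/mol barrier in electronic energy with zero-point energy above the reactant at its lowest located minimum at ωB97M-V/def2-TZVP//B3LYP-D3(BJ)/def2-SVP in the gas phase.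

The enthalpy of activation is the difference in enthalpy between the saddle point and the reactant, with the thermal energy of each included. For this step the computed value is a 31.8 kcal/mol barrier in enthalpy above the reactant at its lowest located minimum at ωB97M-V/def2-TZVP//B3LYP-D3(BJ)/def2-SVP in the gas phase.

What does the free energy say, with every vibration treated as harmonic? The answer here is a 33.6 kcal/mol barrier in free energy (harmonic, 1 atm) above the reactant at its lowest located minimum at ωB97M-V/def2-TZVP//B3LYP-D3(BJ)/def2-SVP in the gas phase. What is the treatment of the low modes worth? Handling them apart brings a 32.9 kcal/mol barrier in free energy (low modes after Grimme, 1 atm) above the reactant at its lowest located minimum at ωB97M-V/def2-TZVP//B3LYP-D3(BJ)/def2-SVP in the gas phase. And the standard state? Changing it gives a 32.9 kcal/mol barrier in free energy (low modes after Grimme, 1 M) above the reactant at its lowest located minimum at ωB97M-V/def2-TZVP//B3LYP-D3(BJ)/def2-SVP in the gas phase.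

One question stays open: where does the count begin? The path has a minimum of its own at its reactant end. From that end the climb comes out as a 33.5 kcal/mol barrier in electronic energy above the minimum at the reactant end of the path at ωB97M-V/def2-TZVP//B3LYP-D3(BJ)/def2-SVP in the gas phase.

Where does the step lead? The optimised structures, taken as they stand, yield a reaction energy in electronic energy between the minima at the two ends of the path at B3LYP-D3(BJ)/def2-SVP in the gas phase that comes to -17.0 kcal/mol. The final figure for the step is a reaction energy in electronic energy between the minima at the two ends of the path at ωB97M-V/def2-TZVP//B3LYP-D3(BJ)/def2-SVP in the gas phase that comes to -15.0 kcal/mol.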